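The bonds that have to be made in `C/[N+:5]([CH2-:1])=[CH:8]/C#N.C[C:2](C#N)=[CH2:9]>>C[N:5]1[CH2:1][CH2:9][C@:2](C)(C#N)[C@@H:8]1C#N` are C8-C2 and C1-C9, and no bond breaks in this step. Two reactants enter. In the azomethine ylide, N5 carries a formal positive charge and a methyl group; it is bonded to C1, a methylene carbon with a formal negative charge, and to C8, which carries one hydrogen and a cyano group. The alkene has a methylene end, C9, doubly bonded to C2, and C2 carries a methyl group and a cyano group. Each reactant thus brings one cyano group to the step.

Apart from the methyl carbon, C1 and C8 are the two carbons bonded to N5, and they are the ends that take up the alkene. C8 bonds to C2, the substituted alkene carbon, and C1 bonds to C9, the methylene end. The drawn product fixes which way round the alkene is attached: the two cyano-bearing carbons, C2 and C8, are neighbours, and the two methylene carbons, C1 and C9, are neighbours.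

The product is a saturated five-membered ring containing one nitrogen. Going round it, the atoms read N5, C1, C9, C2, C8 and back to N5. Of the five ring bonds, three are present in the reactants and two are new. The cyano and methyl groups stay attached to the atoms that bear them in the reactants. N5 keeps its methyl group, and the product as drawn carries no formal charges. C2 now bears four different substituents: methyl, cyano, C9 and C8. C8 bears hydrogen, cyano, C2 and N5. Both are drawn as stereocentres with a defined configuration. The transition state of this step is exo.

Each number in a solvent rests on single points at the gas-phase geometries, in electronic energy at B3LYP-D3(BJ)/def2-SVP, and is set against the gas phase; the barrier is counted from the complex of the two partners; up to 0.5 kcal/mol counts as about the same. The calculation gives a barrier of 9.6 kcal/mol in the gas phase. In the conductor-like model acetonitrile lowers the barrier by 6.2 kcal/mol and toluene lowers it by 2.9 kcal/mol. In SMD acetonitrile lowers the barrier by 6.2 kcal/mol and toluene lowers it by 2.2 kcal/mol. Between the conductor-like model and SMD the barrier differs most for toluene: by 0.7 kcal/mol, SMD's being the higher. The charges are IAO charges. The labelled atoms are C1, N5 and C8 of the ylide, namely its methylene carbon, its nitrogen and its cyano-bearing carbon, and C2 and C9 of the alkene, namely its substituted carbon and its methylene end; at them C8-C2 and C1-C9 form and C2-C9 and N5-C8 each drop to a single bond. The labelled atoms bear 0.11 e less charge, whatever its sign, at the transition state than at the reactant end of the path. In every 100 of the 7,221 steps computed alike whose labelled atoms bear over 0.10 e less charge, signs aside, at the transition state, acetonitrile in the conductor-like model lowers the barrier in 31, raises it in 32 and leaves it about the same in 37: this step belongs to the 31 with the lower barrier; in SMD acetonitrile lowers this step's barrier.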